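The question is how high the barrier of the step below stands and what margin belongs on a further step of its class. As drawn, `C[C:5]#[N+:1][CH2-:9].CCN(C)[C:2]#[N:8]>>CCN(C)[C:2]1=[N:8][CH2:9][N:1]=[C:5]1C` has a methyl group on C5 and two hydrogens on C9, and C2 carries a nitrogen that bears one methyl group and one ethyl group. The step drawn here, read from left to right, is a 1,3-dipolar cycloaddition of a nitrile ylide to a cyano group. The ylide `[CH2-:9][N+:1]#[C:5]C` is a chain of three atoms, C5, N1 and C9: C5 is joined to N1 by a triple bond, N1 bears the formal positive charge, and C9, its methylene end, bears the formal negative charge. The partner `CCN(C)[C:2]#[N:8]` has its cyano group on the amino nitrogen, with C2 joined to N8 by a triple bond and N8 bearing no substituent. C5-C2 forms and C9-N8 forms. C2-N8 drops to a double bond, and the triple bond at N1 becomes a double bond. The product `CCN(C)[C:2]1=[N:8][CH2:9][N:1]=[C:5]1C` holds a new five-membered ring, in which C2 and C5 are each the carbon of a ring double bond and C9 is a methylene carbon between N8 and N1; it bears no formal charge. The two barriers are taken from the separated molecules; one level serves throughout, B3LYP-D3(BJ)/def2-SVP, for geometries and harmonic frequencies too; free energies are for ideal gases at 1 atm each, 298.15 K; in this class two molecules meet at the saddle point. Three terms lead from the electronic barrier to the free energy of activation: zero-point energy, thermal enthalpy, and minus the temperature times the entropy, each as a change. This step's barrier is 5.5 kcal/mol in electronic energy and 19.7 kcal/mol in free energy: a correction of +14.2 kcal/mol. Two molecules become one unit at the saddle point, so free motion turns into vibration: the entropy term alone comes to +13.4 kcal/mol. Counted over 34 of the class's steps, the correction has a median of +13.3 kcal/mol; the middle four fifths reach from +12.7 kcal/mol to +14.2 kcal/mol; the step told here lies at the upper end of that range. For a further step of the class: its electronic barrier plus 13.3 kcal/mol, margin 0.9 kcal/mol: enough in at least four of five counted steps. Checked on this step itself: 18.8 kcal/mol from the rule, 19.7 kcal/mol from the calculation, a distance of 0.9 kcal/mol, inside the margin.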